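The drawing to start from is `CO/[CH:9]=[CH:7]\[CH:5]=[CH2:6].FC[CH:3]=[O:1]>>CO[C@H:9]1[CH:7]=[CH:5][CH2:6][C@@H:3](CF)[O:1]1`. The methoxy group sits on C9, at one end of the diene, and the other end, C6, is a bare methylene. The aldehyde carbon C3 carries the fluoromethyl group and is double-bonded to O1. The step drawn here, read from left to right, is a hetero-Diels-Alder reaction of a diene with a heterodienophile. Two bonds form, C6-C3 and C9-O1, and a six-membered ring closes. C5-C7 rises to a double bond. C6-C5 and C7-C9 each drop to a single bond, and C3-O1 drops to a single bond.

Before any number, the forecaster reasoned that the methoxy group would make the reactive shape of the diene cost energy to reach. It reasoned that a carbon-oxygen double bond should be a poorer partner than a carbon-carbon one. Both features should push the barrier up from that of an all-carbon case. The forecaster expected the step to release energy because two sigma bonds would replace two pi bonds. It expected a smaller release than in an all-carbon case since the carbonyl pi bond given up would be a strong one.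

Anyone planning this reaction wants one figure early: how high is the climb? Unless the sentence names something else, read every energy as electronic energy at ωB97M-V/def2-TZVP on geometries from B3LYP-D3(BJ)/def2-SVP in the gas phase and every barrier as measured from the separated molecules. This step's numbers are for its exo transition state, which lies above the endo one. The calculation gives a barrier of 19.1 kcal/mol above the separated molecules, in electronic energy at ωB97M-V/def2-TZVP//B3LYP-D3(BJ)/def2-SVP in the gas phase. On the height of that climb, the blind forecast of 22.0 kcal/mol for the barrier in electronic energy above the separated molecules at ωB97M-V/def2-TZVP//B3LYP-D3(BJ)/def2-SVP in the gas phase proved 2.9 kcal/mol too high.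

A second starting point yields a barrier of 23.1 kcal/mol above the complex of the two partners, in electronic energy at ωB97M-V/def2-TZVP//B3LYP-D3(BJ)/def2-SVP in the gas phase. Counted from the complex of the two partners the barrier in electronic energy at B3LYP-D3(BJ)/def2-SVP in the gas phase is 6.6 kcal/mol higher than counted from the separated molecules. Keep basis-set superposition in mind: with a double-zeta basis, partners that sit close use each other's basis functions, so the complex and the saddle point both come out a few kcal/mol too low relative to the separated molecules.

Next, the method changes while the geometries stay put. With the saddle point and the minima on both sides kept as optimised at B3LYP-D3(BJ)/def2-SVP, the barrier in electronic energy above the separated molecules in the gas phase comes to 12.8 kcal/mol at B3LYP-D3(BJ)/def2-SVP, 18.1 kcal/mol at B3LYP-D3(BJ)/def2-TZVP, 17.3 kcal/mol at M06-2X/6-311+G(d,p), 15.4 kcal/mol at PBE0-D3(BJ)/def2-TZVP and 19.1 kcal/mol at ωB97M-V/def2-TZVP. Shift by shift, set against B3LYP-D3(BJ)/def2-SVP, B3LYP-D3(BJ)/def2-TZVP//B3LYP-D3(BJ)/def2-SVP raises the barrier, counted from the separated molecules, by 5.3 kcal/mol; both barriers are in electronic energy in the gas phase. Next, set against B3LYP-D3(BJ)/def2-SVP, M06-2X/6-311+G(d,p)//B3LYP-D3(BJ)/def2-SVP raises the barrier, counted from the separated molecules, by 4.5 kcal/mol; both barriers are in electronic energy in the gas phase. Finally, set against B3LYP-D3(BJ)/def2-SVP, PBE0-D3(BJ)/def2-TZVP//B3LYP-D3(BJ)/def2-SVP raises the barrier, counted from the separated molecules, by 2.6 kcal/mol; both barriers are in electronic energy in the gas phase.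

Now to where the step leads. The path shows a reaction energy that comes to -22.8 kcal/mol between the minima at the two ends of the path, in electronic energy at B3LYP-D3(BJ)/def2-SVP in the gas phase. The calculation also has a reaction energy that comes to -26.7 kcal/mol between the minima at the two ends of the path, in electronic energy at ωB97M-V/def2-TZVP//B3LYP-D3(BJ)/def2-SVP in the gas phase. The step comes with a reaction energy that comes to -34.7 kcal/mol between the separate, relaxed molecules of the two sides, in electronic energy at ωB97M-V/def2-TZVP//B3LYP-D3(BJ)/def2-SVP in the gas phase. The blind forecast of -24.0 kcal/mol for the reaction energy in electronic energy between the separate, relaxed molecules of the two sides at ωB97M-V/def2-TZVP//B3LYP-D3(BJ)/def2-SVP in the gas phase proved 10.7 kcal/mol too high.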